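Which groups sit on the reacting atoms? In `CC(C)C/[CH:2]=[CH:3]/[CH2:4][N:6]=[N+:5]=[N-:8]` an azide group hangs from C4 through N6, with N5 in the centre of the three nitrogens and N8 at the free end. C4 is a methylene carbon bonded to C3, and C3 is joined by a double bond to C2. C2 bears one hydrogen and an isobutyl group. The product is `CC(C)C[C@@H:2]([CH:3]=[CH2:4])[N:8]=[N+:5]=[N-:6]`.

As drawn, from left to right, this step is a [3,3]-sigmatropic shift of an allylic azide (Winstein rearrangement).

Which bonds change, and between which atoms? The new bond N8-C2 forms, and the bond N6-C4 breaks. C4-C3 rises to a double bond, and C3-C2 drops to a single bond.

What stands at the reacting atoms in the product? N8 now carries the carbon, and N6 is the free end of the azide group. C4 is the terminal methylene of a vinyl group whose other carbon, C3, is bonded to C2. C2 bears four different groups: hydrogen, isobutyl, vinyl and azide. It is drawn with one defined configuration.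

Nothing was optimised in a solvent model: the gas-phase geometries are kept, and the energy in such a model is computed on them as they are; each barrier stands above the reactant at its lowest located minimum; all barriers rest on electronic energies from B3LYP-D3(BJ)/def2-SVP.

This step's barrier stands at 23.9 kcal/mol in the gas phase and at 22.9 kcal/mol in a conductor-like polarizable continuum model of toluene, a shift of -1.0 kcal/mol with the change of medium.

In the class as counted, 140 steps, the barrier shifts by a median of -0.9 kcal/mol, in eight of ten steps by -1.4 kcal/mol to -0.4 kcal/mol; this step is one of the counted; it lies within that span.

If a further step of this class is in question, the estimate of the barrier in the conductor-like model of toluene is the value in the gas phase less 0.9 kcal/mol, in most cases within 0.5 kcal/mol, the span's greatest distance from the median; the margin tells how well the one medium's barrier can stand in for the other's, nothing on the continuum model's accuracy; at 0.5 kcal/mol the margin is over half of the median's 0.9 kcal/mol: the rule says which way the barrier shifts rather than how far.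

With this step's own numbers the rule reads 23.9 kcal/mol less 0.9 kcal/mol, or 23.0 kcal/mol; the barrier computed in the conductor-like model of toluene is 22.9 kcal/mol; the two lie 0.1 kcal/mol apart, inside the margin; the barrier in the gas phase, left as it is, lies 1.0 kcal/mol from the value computed in the conductor-like model of toluene.

How often such an estimate holds was counted on some computed cases of the class; for further cases it may hold less often.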